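A: Here is the step: `C[C@H:8]1[CH:3]=[C:2](C2CCCC2)[CH2:4][S:6]1(=O)=O>>C/[CH:8]=[CH:3]\[C:2](C1CCCC1)=[CH2:4].O=[S:6]=O`. A methyl group sits on C8 and a cyclopentyl group on C2, while S6 carries two oxygens and is bonded to both C8 and C4. The ring as drawn has five atoms, one of them sulfur. C3 and C2 share the ring double bond.

B: What has to change?

A: C8-S6 and C4-S6 break, C8-C3 and C2-C4 each rise to a double bond, and C3-C2 drops to a single bond. As drawn, from left to right, this step is a cheletropic loss of sulfur dioxide from a 3-sulfolene to a diene.

B: What would one expect for the climb, from the structures alone?

A: The forecaster reasoned that the loss of two carbon-sulfur bonds should govern the barrier, with developing conjugation repaying part of it. It thought the methyl group on C8 would weaken that bond and ease the climb. The cyclopentyl group on C2 should ease it too, by steadying the emerging diene.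

B: And the energy of the whole step?

A: The forecaster argued that one new pi bond, the release of sulfur dioxide and the gain in conjugation should fall just short of repaying the two carbon-sulfur bonds. It expected the products to lie above the reactant.

B: Then to the calculation.

A: Unless something else is named, an energy here is an electronic energy at ωB97M-V/def2-TZVP on geometries from B3LYP-D3(BJ)/def2-SVP in the gas phase, and a barrier is counted from the reactant at its lowest located minimum. The reactant faces a 39.4 kcal/mol barrier in electronic energy above the reactant at its lowest located minimum at ωB97M-V/def2-TZVP//B3LYP-D3(BJ)/def2-SVP in the gas phase. The blind forecast of 33.0 kcal/mol for the barrier in electronic energy above the reactant at its lowest located minimum at ωB97M-V/def2-TZVP//B3LYP-D3(BJ)/def2-SVP in the gas phase lies 6.4 kcal/mol under the calculated value.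

B: Now the two sides of the step.

A: The calculation arrives at a reaction energy in electronic energy between the separate, relaxed molecules of the two sides at ωB97M-V/def2-TZVP//B3LYP-D3(BJ)/def2-SVP in the gas phase that comes to 21.8 kcal/mol. The blind forecast of 4.0 kcal/mol for the reaction energy in electronic energy between the separate, relaxed molecules of the two sides at ωB97M-V/def2-TZVP//B3LYP-D3(BJ)/def2-SVP in the gas phase lies 17.8 kcal/mol under the calculated value.

B: Back to the barrier. Start from the electronic energy and change the kind of energy.

A: First comes a 37.5 kcal/mol barrier in electronic energy with zero-point energy above the reactant at its lowest located minimum at ωB97M-V/def2-TZVP//B3LYP-D3(BJ)/def2-SVP in the gas phase.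

B: And the next kind?

A: The saddle point stands at a 37.8 kcal/mol barrier in enthalpy above the reactant at its lowest located minimum at ωB97M-V/def2-TZVP//B3LYP-D3(BJ)/def2-SVP in the gas phase. The enthalpy of activation is the heat taken up at constant pressure in going from the reactant to the saddle point.

B: And free energy?

A: The harmonic treatment gives a 37.4 kcal/mol barrier in free energy (harmonic, 1 atm) above the reactant at its lowest located minimum at ωB97M-V/def2-TZVP//B3LYP-D3(BJ)/def2-SVP in the gas phase. Treating the low modes differently gives a 37.2 kcal/mol barrier in free energy (low modes after Grimme, 1 atm) above the reactant at its lowest located minimum at ωB97M-V/def2-TZVP//B3LYP-D3(BJ)/def2-SVP in the gas phase.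

B: And the standard state?

A: The harmonic form then reads as a 37.4 kcal/mol barrier in free energy (harmonic, 1 M) above the reactant at its lowest located minimum at ωB97M-V/def2-TZVP//B3LYP-D3(BJ)/def2-SVP in the gas phase. With the low modes after Grimme, there is a 37.2 kcal/mol barrier in free energy (low modes after Grimme, 1 M) above the reactant at its lowest located minimum at ωB97M-V/def2-TZVP//B3LYP-D3(BJ)/def2-SVP in the gas phase.

B: What about other levels on the same geometries?

A: Keeping the structures of the saddle point and of the minima on both sides as B3LYP-D3(BJ)/def2-SVP gave them, the barrier in electronic energy above the reactant at its lowest located minimum in the gas phase is 23.6 kcal/mol at B3LYP-D3(BJ)/def2-SVP, 29.8 kcal/mol at B3LYP-D3(BJ)/def2-TZVP, 34.7 kcal/mol at ωB97X-D/6-311+G(d,p), 33.4 kcal/mol at ωB97X-D/def2-SVP and 39.4 kcal/mol at ωB97M-V/def2-TZVP. Measured against the geometry's own level, going from B3LYP-D3(BJ)/def2-SVP to B3LYP-D3(BJ)/def2-TZVP//B3LYP-D3(BJ)/def2-SVP, in electronic energy in the gas phase, raises the barrier, counted from the reactant at its lowest located minimum, by 6.2 kcal/mol. Going from B3LYP-D3(BJ)/def2-SVP to ωB97X-D/def2-SVP//B3LYP-D3(BJ)/def2-SVP, in electronic energy in the gas phase, raises the barrier, counted from the reactant at its lowest located minimum, by 9.7 kcal/mol. Going from B3LYP-D3(BJ)/def2-SVP to ωB97X-D/6-311+G(d,p)//B3LYP-D3(BJ)/def2-SVP, in electronic energy in the gas phase, raises the barrier, counted from the reactant at its lowest located minimum, by 11.1 kcal/mol.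

B: Finally, the solvents.

A: Going from the gas phase to a conductor-like polarizable continuum model of acetonitrile at B3LYP-D3(BJ)/def2-SVP, in electronic energy, raises the barrier, counted from the reactant at its lowest located minimum, by 1.3 kcal/mol. Going from the gas phase to the SMD (solvation model based on density) continuum model of acetonitrile at B3LYP-D3(BJ)/def2-SVP, in electronic energy, raises the barrier, counted from the reactant at its lowest located minimum, by 1.3 kcal/mol. Going from the gas phase to a conductor-like polarizable continuum model of toluene at B3LYP-D3(BJ)/def2-SVP, in electronic energy, moves the barrier, counted from the reactant at its lowest located minimum, by 0.8 kcal/mol, which counts as about the same. Going from the gas phase to the SMD (solvation model based on density) continuum model of toluene at B3LYP-D3(BJ)/def2-SVP, in electronic energy, moves the barrier, counted from the reactant at its lowest located minimum, by 0.9 kcal/mol, which counts as about the same.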